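Two bonds have to be made in `c1ccc([N+:8](=[CH2:7])[O-:1])cc1.CCOC[C:9]#[CH:4]>>CCOC[C:9]1=[CH:4][O:1][N:8](c2ccccc2)[CH2:7]1`: C7-C9 and O1-C4. C7 is the methylene end of `[CH2:7]=[N+:8]([O-:1])c1ccccc1`, joined by a double bond to the formally positive N8, which also carries a phenyl ring and the formally negative O1. C9 and C4 are the two carbons of the triple bond in `[CH:4]#[C:9]COCC`: C4 bears a hydrogen and C9 bears the ethoxymethyl chain. C7-N8 drops to a single bond, and C9-C4 is drawn as a double bond on the product side. No bond is drawn as breaking. The product `CCOC[C:9]1=[CH:4][O:1][N:8](c2ccccc2)[CH2:7]1` holds a ring of five atoms: O1, N8, C7, C9 and C4.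

As drawn, from left to right, this step is a 1,3-dipolar cycloaddition of a nitrone to an alkyne.

How high does the saddle point between these two ends stand, and does its height come as one number or as several? Here the level is ωB97M-V/def2-TZVP//B3LYP-D3(BJ)/def2-SVP in the gas phase, energies are told in electronic energy and a barrier is measured from the separated molecules, save where something else is named. The calculation gives a 10.8 kcal/mol barrier above the separated molecules, in electronic energy at ωB97M-V/def2-TZVP//B3LYP-D3(BJ)/def2-SVP in the gas phase.

What becomes of that figure as the kind of energy changes? Zero-point energy yields a 12.0 kcal/mol barrier above the separated molecules, in electronic energy with zero-point energy at ωB97M-V/def2-TZVP//B3LYP-D3(BJ)/def2-SVP in the gas phase. Turning to enthalpy, next comes an 11.6 kcal/mol barrier above the separated molecules, in enthalpy at ωB97M-V/def2-TZVP//B3LYP-D3(BJ)/def2-SVP in the gas phase.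

And once free energy enters? The harmonic treatment places the saddle point at a 24.3 kcal/mol barrier above the separated molecules, in free energy (harmonic, 1 atm) at ωB97M-V/def2-TZVP//B3LYP-D3(BJ)/def2-SVP in the gas phase.

Does the treatment of the low modes change that? After Grimme, the same saddle point carries a 25.6 kcal/mol barrier above the separated molecules, in free energy (low modes after Grimme, 1 atm) at ωB97M-V/def2-TZVP//B3LYP-D3(BJ)/def2-SVP in the gas phase.

What remains within free energy is the standard state. The standard state of a free energy for dissolved molecules is the reference concentration at which each species is taken to be present, in place of a reference pressure. With that reference, the harmonic treatment arrives at a 22.4 kcal/mol barrier above the separated molecules, in free energy (harmonic, 1 M) at ωB97M-V/def2-TZVP//B3LYP-D3(BJ)/def2-SVP in the gas phase. With the low modes after Grimme, the figure is a 23.7 kcal/mol barrier above the separated molecules, in free energy (low modes after Grimme, 1 M) at ωB97M-V/def2-TZVP//B3LYP-D3(BJ)/def2-SVP in the gas phase.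

What do other levels of theory make of the same structures? Keeping the structures of the saddle point and of the minima on both sides as B3LYP-D3(BJ)/def2-SVP gave them, the barrier in electronic energy above the separated molecules in the gas phase is 5.5 kcal/mol at B3LYP-D3(BJ)/def2-SVP, 4.7 kcal/mol at B3LYP-D3(BJ)/6-31G(d), 10.3 kcal/mol at M06-2X/6-311+G(d,p), 7.7 kcal/mol at M06-2X/6-31G(d) and 10.8 kcal/mol at ωB97M-V/def2-TZVP.

How far does each of the others stand from the level that produced the geometries? Going from B3LYP-D3(BJ)/def2-SVP to B3LYP-D3(BJ)/6-31G(d)//B3LYP-D3(BJ)/def2-SVP, in electronic energy in the gas phase, moves the barrier, counted from the separated molecules, by 0.8 kcal/mol: the two values count as about the same. Within the other functional, going from B3LYP-D3(BJ)/def2-SVP to M06-2X/6-31G(d)//B3LYP-D3(BJ)/def2-SVP, in electronic energy in the gas phase, raises the barrier, counted from the separated molecules, by 2.2 kcal/mol. The wider basis set of that functional appears here too: going from B3LYP-D3(BJ)/def2-SVP to M06-2X/6-311+G(d,p)//B3LYP-D3(BJ)/def2-SVP, in electronic energy in the gas phase, raises the barrier, counted from the separated molecules, by 4.8 kcal/mol.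

What does a continuum around the molecules do to the barrier? The calculation carries two solvents through two continuum models. Going from the gas phase to a conductor-like polarizable continuum model of acetonitrile at B3LYP-D3(BJ)/def2-SVP, in electronic energy, raises the barrier, counted from the separated molecules, by 2.3 kcal/mol. With the second model of that solvent, going from the gas phase to the SMD (solvation model based on density) continuum model of acetonitrile at B3LYP-D3(BJ)/def2-SVP, in electronic energy, raises the barrier, counted from the separated molecules, by 1.4 kcal/mol. Going from the gas phase to a conductor-like polarizable continuum model of toluene at B3LYP-D3(BJ)/def2-SVP, in electronic energy, raises the barrier, counted from the separated molecules, by 1.3 kcal/mol. With the second model of this other solvent, going from the gas phase to the SMD (solvation model based on density) continuum model of toluene at B3LYP-D3(BJ)/def2-SVP, in electronic energy, moves the barrier, counted from the separated molecules, by 1.0 kcal/mol: the two values count as about the same.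

Where does the step lead, once the five-membered ring of the product is closed?

The step shows a -45.9 kcal/mol reaction energy between the minima at the two ends of the path, in electronic energy at B3LYP-D3(BJ)/def2-SVP in the gas phase.

The path has a -45.6 kcal/mol reaction energy between the minima at the two ends of the path, in electronic energy at ωB97M-V/def2-TZVP//B3LYP-D3(BJ)/def2-SVP in the gas phase.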